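`CC(C)S[C:6]([O:1][CH2:3][CH:4]=[CH2:2])=[S:9]`

A: The two bonds at stake are S9-C2 and O1-C3, and the step is drawn as `CC(C)S[C:6]([O:1][CH2:3][CH:4]=[CH2:2])=[S:9]>>CC(C)S[C:6](=[O:1])[S:9][CH2:2][CH:4]=[CH2:3]`. S9-C2 forms and O1-C3 breaks.

B: What else changes in the drawing?

A: C6-O1 rises to a double bond and S9-C6 drops to a single bond. In the same step C3-C4 rises to a double bond and C4-C2 drops to a single bond. The atoms S9, C6, O1, C3, C4 and C2 are linked in that sequence, so the two ends of this chain, S9 and C2, are the atoms that join. The step drawn here, read from left to right, is a [3,3] rearrangement of an O-allylic thiono compound to the S-allylic thiolo compound, drawn as one step.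

B: And the saddle point?

A: There the reacting atoms form a ring of six atoms, in a chair. The saddle point and the minima on both sides were optimised at B3LYP-D3(BJ)/def2-SVP. The other levels are single points on those geometries.

B: So how high is the barrier at the level of the geometry, and how far does the number differ at the others?

A: For all that comes, unless the sentence names something else, read every energy as electronic energy at B3LYP-D3(BJ)/def2-SVP in the gas phase and every barrier as measured from the reactant at its lowest located minimum. The optimised structures have a barrier of 24.3 kcal/mol at B3LYP-D3(BJ)/def2-SVP in the gas phase, in electronic energy, above the reactant at its lowest located minimum.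

B: And the single points, one level after another?

A: The first of them gives a barrier of 27.3 kcal/mol at B3LYP/def2-SVP//B3LYP-D3(BJ)/def2-SVP in the gas phase, in electronic energy, above the reactant at its lowest located minimum. Next comes a barrier of 27.1 kcal/mol at PBE0-D3(BJ)/def2-SVP//B3LYP-D3(BJ)/def2-SVP in the gas phase, in electronic energy, above the reactant at its lowest located minimum. The third single point gives a barrier of 29.6 kcal/mol at ωB97X-D/def2-TZVP//B3LYP-D3(BJ)/def2-SVP in the gas phase, in electronic energy, above the reactant at its lowest located minimum.

B: What separates the two ends of the step?

A: The calculation has a -14.9 kcal/mol reaction energy at B3LYP-D3(BJ)/def2-SVP in the gas phase, in electronic energy, between the reactant and the product, each at its lowest located minimum. The next entry is a -14.9 kcal/mol reaction energy at B3LYP/def2-SVP//B3LYP-D3(BJ)/def2-SVP in the gas phase, in electronic energy, between the reactant and the product, each at its lowest located minimum. Then comes a -15.2 kcal/mol reaction energy at PBE0-D3(BJ)/def2-SVP//B3LYP-D3(BJ)/def2-SVP in the gas phase, in electronic energy, between the reactant and the product, each at its lowest located minimum. The series closes with a -17.0 kcal/mol reaction energy at ωB97X-D/def2-TZVP//B3LYP-D3(BJ)/def2-SVP in the gas phase, in electronic energy, between the reactant and the product, each at its lowest located minimum.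

B: Back to the barrier. How large is each shift, and which way does it go, in the same order of levels?

A: With B3LYP-D3(BJ)/def2-SVP as the reference, B3LYP/def2-SVP//B3LYP-D3(BJ)/def2-SVP gives a barrier, counted from the reactant at its lowest located minimum, that is 3.0 kcal/mol higher, in electronic energy in the gas phase. Next, with B3LYP-D3(BJ)/def2-SVP as the reference, PBE0-D3(BJ)/def2-SVP//B3LYP-D3(BJ)/def2-SVP gives a barrier, counted from the reactant at its lowest located minimum, that is 2.8 kcal/mol higher, in electronic energy in the gas phase. Finally, with B3LYP-D3(BJ)/def2-SVP as the reference, ωB97X-D/def2-TZVP//B3LYP-D3(BJ)/def2-SVP gives a barrier, counted from the reactant at its lowest located minimum, that is 5.3 kcal/mol higher, in electronic energy in the gas phase.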